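The structures of `C1CC[CH:4]=[C:6]([CH:5]=[CH2:7])C1.O=[N+]([O-])[C:3]#[C:1]C(F)(F)F>>O=[N+]([O-])[C:3]1=[C:1](C(F)(F)F)[CH2:7][CH:5]=[C:6]2CCCC[C@@H:4]21` put a nitro group on C3 and a trifluoromethyl group on C1, the two carbons of the triple bond. In the other partner, C4 and C6 share a double bond inside a six-membered ring, and C6 also bears a vinyl group made of C5 and C7, with a methylene end at C7. Two bonds form, C7-C1 and C4-C3, so a new ring of six carbons closes. C5-C6 rises to a double bond, while C7-C5 and C6-C4 drop to single bonds and C1-C3 drops from a triple to a double bond. The step drawn here, read from left to right, is a Diels-Alder reaction with an alkyne as the dienophile.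

The forecaster reasoned that the nitro and trifluoromethyl groups would pull electron density out of the triple bond and lower its empty orbital. The alkyne should then be an eager partner for a diene made mildly electron-rich by its alkyl substitution. The forecaster assumed that reaching the cisoid arrangement of the diene would carry no great cost. The forecaster concluded that the barrier should lie beneath that of the unactivated parent case. The forecaster reasoned that turning two pi bonds into two sigma bonds should make the step strongly downhill. It thought that the two groups on adjacent ring carbons and the ring fusion would give back some of that gain.

In what follows, energies are given in electronic energy at ωB97M-V/def2-TZVP//B3LYP-D3(BJ)/def2-SVP in the gas phase and a barrier is counted from the separated molecules, unless something else is named. For the climb to the saddle point, the calculation finds a barrier of 5.2 kcal/mol at ωB97M-V/def2-TZVP//B3LYP-D3(BJ)/def2-SVP in the gas phase, in electronic energy, above the separated molecules. The blind forecast of 13.0 kcal/mol for the barrier in electronic energy above the separated molecules at ωB97M-V/def2-TZVP//B3LYP-D3(BJ)/def2-SVP in the gas phase lies 7.8 kcal/mol over the calculated value.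

Zero-point energy is the vibrational energy that a molecule retains even in its lowest state. With that term included, the climb comes out as a barrier of 6.1 kcal/mol at ωB97M-V/def2-TZVP//B3LYP-D3(BJ)/def2-SVP in the gas phase, in electronic energy with zero-point energy, above the separated molecules. Enthalpy comes next, with a barrier of 5.7 kcal/mol at ωB97M-V/def2-TZVP//B3LYP-D3(BJ)/def2-SVP in the gas phase, in enthalpy, above the separated molecules. Free energy brings a barrier of 22.1 kcal/mol at ωB97M-V/def2-TZVP//B3LYP-D3(BJ)/def2-SVP in the gas phase, in free energy (harmonic, 1 atm), above the separated molecules. The treatment of the low modes gives a barrier of 21.7 kcal/mol at ωB97M-V/def2-TZVP//B3LYP-D3(BJ)/def2-SVP in the gas phase, in free energy (low modes after Grimme, 1 atm), above the separated molecules. A change of standard state yields a barrier of 20.2 kcal/mol at ωB97M-V/def2-TZVP//B3LYP-D3(BJ)/def2-SVP in the gas phase, in free energy (harmonic, 1 M), above the separated molecules. With both that standard state and the low-mode treatment in place, the value is a barrier of 19.8 kcal/mol at ωB97M-V/def2-TZVP//B3LYP-D3(BJ)/def2-SVP in the gas phase, in free energy (low modes after Grimme, 1 M), above the separated molecules.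

The count can also start from the minimum at the reactant end of the path. From there the calculation gives a barrier of 9.9 kcal/mol at ωB97M-V/def2-TZVP//B3LYP-D3(BJ)/def2-SVP in the gas phase, in electronic energy, above the complex of the two partners. The same starting point in free energy has a barrier of 11.9 kcal/mol at ωB97M-V/def2-TZVP//B3LYP-D3(BJ)/def2-SVP in the gas phase, in free energy (harmonic, 1 M), above the complex of the two partners.

The step ends with a reaction energy of -77.5 kcal/mol at ωB97M-V/def2-TZVP//B3LYP-D3(BJ)/def2-SVP in the gas phase, in electronic energy, between the minima at the two ends of the path. The geometry method has a reaction energy of -73.6 kcal/mol at B3LYP-D3(BJ)/def2-SVP in the gas phase, in electronic energy, between the minima at the two ends of the path. The two sides show a reaction energy of -87.8 kcal/mol at ωB97M-V/def2-TZVP//B3LYP-D3(BJ)/def2-SVP in the gas phase, in electronic energy, between the separate, relaxed molecules of the two sides. As to where the step leads, the blind forecast of -51.0 kcal/mol for the reaction energy in electronic energy between the separate, relaxed molecules of the two sides at ωB97M-V/def2-TZVP//B3LYP-D3(BJ)/def2-SVP in the gas phase lies 36.8 kcal/mol over the calculated value.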